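`CC(C)C/[C:1](C)=[S+:4]/[O-:6].N#C[C:7]#[C:3]C#N>>CC(C)C[C@:1]1(C)[S:4][O:6][C:3](C#N)=[C:7]1C#N`

`C/[C:1](CC#N)=[S+:4]\[O-:6].N#C[C:7]#[C:3]C#N>>C[C@:1]1(CC#N)[S:4][O:6][C:3](C#N)=[C:7]1C#N`

One class holds both reactions shown: taken from left to right as drawn, either one is a 1,3-dipolar cycloaddition of a sulfine (a thiocarbonyl oxide) to an alkyne.

One group is swapped, and nothing else: the isobutyl member has an isobutyl group on C1, and the cyanomethyl member has a cyanomethyl group there. On the left of each reaction stand two molecules, the sulfine and the alkyne. The sulfine has C1 double-bonded to S4, with a positive charge drawn on S4 and a negative one on O6, and C1 also carries a methyl group beside the changed group. The alkyne is a C7-C3 triple bond with a cyano group on each of its two carbons. On the right of each reaction stands one molecule, a ring of five atoms: C1, S4, O6, C3 and C7. Two bonds form, C1-C7 and O6-C3, and no bond breaks outright. C1-S4 drops to a single bond, C7-C3 drops to a double bond, and the drawn charges on S4 and O6 are gone. The changed group sits directly on C1, an atom whose bonds change, on the left and on the right alike. In the ring that atom carries four single bonds: to S4, to C7, to the methyl group and to the changed group.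

A difference of 1.0 kcal/mol or less is too close to call; above that, the lower reaction energy is the more negative or less positive one; structures are not part of the comparison: reactants and products are the gas-phase ones in both media; only the medium changes; the reaction energies stay electronic and at B3LYP-D3(BJ)/def2-SVP; for both members the reaction energy is taken between the separate, relaxed molecules of the two sides, right-hand side less left-hand side.

The reaction energies in the gas phase are -56.8 kcal/mol (the isobutyl member) and -57.2 kcal/mol (the cyanomethyl member); the two differ by 0.4 kcal/mol: too close to call.

In a conductor-like polarizable continuum model of acetonitrile the isobutyl member shows a reaction energy of -54.6 kcal/mol, the cyanomethyl member one of -55.8 kcal/mol; the difference comes to 1.2 kcal/mol, and the lower value belongs to the cyanomethyl member.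

Run the cyanomethyl member's reaction forwards and the isobutyl member's backwards, on paper: the energy of that exchange is the cyanomethyl member's reaction energy less the isobutyl member's.

From the gas phase to the conductor-like model of acetonitrile, +2.2 kcal/mol is the shift of the isobutyl member's reaction energy and +1.4 kcal/mol that of the cyanomethyl member's; that takes the difference from -0.4 kcal/mol to -1.2 kcal/mol: a change of 0.8 kcal/mol.

In this class, where 566 pairs of 461 reactions are counted, signs aside, the median is 4.7 kcal/mol for a reaction energy's shift and 0.5 kcal/mol for a difference's change, and 1.0 kcal/mol bounds the change in eight pairs out of ten; of 435 pairs with a lower member in the gas phase, that member is still the lower in the conductor-like model of acetonitrile in 411, the other one in 1, and the call is too close in 23; this pair is one of the pairs counted for the class.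

If a further pair from the class is to be judged, the difference in the gas phase serves as the estimate in the conductor-like model of acetonitrile, to within 1.0 kcal/mol eight times out of ten; of the 435 ranked pairs the ranking survives in 411; for a single reaction energy the median shift is 4.7 kcal/mol: at least twice a difference's 0.5 kcal/mol; whether the continuum model is right in itself, these counts do not say.

In this pair the difference changes by 0.8 kcal/mol, within the rule's 1.0 kcal/mol; in the gas phase no lower member can be named, while in the conductor-like model of acetonitrile the cyanomethyl member lies lower.

How often such an estimate holds was counted on some computed cases of the class; for further cases it may hold less often.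

Oxidised sulfur needs a larger basis than def2-SVP. With the geometries unchanged, a better level, ωB97M-V/def2-TZVP, gives gas-phase reaction energies of -50.8 kcal/mol for the isobutyl member and -51.4 kcal/mol for the cyanomethyl member.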